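Of the two alkenes that this small ring can open to, which one comes from the path with the lower barrier?

I start with the structures. The Z-alkene path begins at `CO[C@H:8]1[C:5](=O)[CH:9]=[C:7]1C`. The E-alkene path begins at `CO[C@@H:8]1[C:5](=O)[CH:9]=[C:7]1C`. The atoms and their connections match, and the handedness at C8 is opposite. The two drawings are mirror images, and either enantiomer can take either path. The ring has four atoms. Its members are C5, C8, C7 and C9. C5 carries the carbonyl oxygen. C8 carries the methoxy group and a hydrogen. C7 carries the methyl group, and C9 carries a hydrogen. C7 and C9 share the ring double bond.

Now the change on the Z-alkene path: `CO[C@H:8]1[C:5](=O)[CH:9]=[C:7]1C>>CO/[CH:8]=[C:7](/C)[CH:9]=[C:5]=O`. C5-C8 breaks. C5-C9 rises to a double bond. C7-C8 rises to a double bond. C9-C7 drops to a single bond. The drawing shows no new bond between atoms that were apart. The ring is gone, and I have an open chain running from C8 through C7 and C9 to C5, with the oxygen still on C5.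

The E-alkene path reads `CO[C@@H:8]1[C:5](=O)[CH:9]=[C:7]1C>>CO/[CH:8]=[C:7](\C)[CH:9]=[C:5]=O`. I go through its labels and find the same list of changing bonds. The fork is therefore in the name alone: Z or E at the alkene between C7 and C8.

That leaves open questions. Where along the path does each transition state stand? Does C5-C8 differ between the two saddle points? What reaction energy does each path have? How high is each barrier?

I take the saddle points now, and I fix my terms: by bond order is meant the Wiberg bond order in the IAO basis, at B3LYP-D3(BJ)/def2-SVP. On position along the path, the transition state is central in both paths. Next I look at the breaking bond itself. At this point, the two paths are about the same in the C5-C8 distance and the share of its change in bond order that C5-C8 has made, all at the transition state.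

I turn to energies, and I fix the convention: what follows is electronic energy at ωB97M-V/def2-TZVP on geometries from B3LYP-D3(BJ)/def2-SVP in the gas phase wherever nothing else is named, with each barrier counted from the reactant at its lowest located minimum. I begin with the opened chains against their rings. The Z-alkene path has a reaction energy on the Z-alkene path of -2.1 kcal/mol in electronic energy between the separate, relaxed molecules of the two sides at ωB97M-V/def2-TZVP//B3LYP-D3(BJ)/def2-SVP in the gas phase. The E-alkene path has a reaction energy on the E-alkene path of -0.2 kcal/mol in electronic energy between the separate, relaxed molecules of the two sides at ωB97M-V/def2-TZVP//B3LYP-D3(BJ)/def2-SVP in the gas phase.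

Now the climb to each saddle point, with both paths on one scale. In the calculation, from the Z-alkene path to the E-alkene path the barrier in electronic energy above the reactant at its lowest located minimum at ωB97M-V/def2-TZVP//B3LYP-D3(BJ)/def2-SVP in the gas phase goes down by 12.7 kcal/mol, from 38.4 kcal/mol to 25.7 kcal/mol. I can now answer my opening question: the E-alkene path is favoured over the Z-alkene path, of the paths computed.

One more pair of barriers remains to set down, taken from the geometry calculations themselves: the barrier in electronic energy above the reactant at its lowest located minimum at B3LYP-D3(BJ)/def2-SVP in the gas phase on the E-alkene path, 22.0 kcal/mol, is lower than that on the Z-alkene path, 35.8 kcal/mol.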